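Two bonds have to be made and one broken in `C[O:3][C:7]CC(F)F.C[SiH3:1]>>C[O:3][C@@H:7](CC(F)F)[SiH2:1]C`: C7-Si1 and C7-H1 form, and Si1-H1 breaks. As drawn, C7 is bonded to O3 and to a methylene carbon, which in turn bears a difluoromethyl group; Si1 bears a methyl group and three hydrogens, H1 among them. In the product C7 carries four different groups: O3, the chain, Si1 and the former H1. As drawn, from left to right, this step is an insertion of a singlet carbene into the Si-H bond of a hydrosilane.

How high is the saddle point between these two ends? From which starting point is that height counted? And what becomes of the number when the bare electronic energy gives way to the other kinds of energy that a calculation can supply?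

What follows is electronic energy at ωB97M-V/def2-TZVP on geometries from B3LYP-D3(BJ)/def2-SVP in the gas phase wherever nothing else is named, with each barrier counted from the separated molecules. On that footing the step has a barrier of 1.3 kcal/mol in electronic energy above the separated molecules at ωB97M-V/def2-TZVP//B3LYP-D3(BJ)/def2-SVP in the gas phase. A second starting point lies on the path itself: the complex of the two molecules, the minimum at its reactant end. Counted from there, one and the same saddle point carries a barrier of 4.9 kcal/mol in electronic energy above the complex of the two partners at ωB97M-V/def2-TZVP//B3LYP-D3(BJ)/def2-SVP in the gas phase.

Now the other kinds of energy, in turn. With the first correction the step carries a barrier of 2.9 kcal/mol in electronic energy with zero-point energy above the separated molecules at ωB97M-V/def2-TZVP//B3LYP-D3(BJ)/def2-SVP in the gas phase. Going from electronic energy to electronic energy with zero-point energy at B3LYP-D3(BJ)/def2-SVP in the gas phase raises the barrier, counted from the separated molecules, by 1.6 kcal/mol.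

The enthalpy of activation is the heat content of the saddle point relative to the starting molecules at a chosen temperature, with the vibrational, rotational and translational energy of motion and the pressure-volume term counted in. The calculation arrives at a barrier of 2.2 kcal/mol in enthalpy above the separated molecules at ωB97M-V/def2-TZVP//B3LYP-D3(BJ)/def2-SVP in the gas phase. Going from electronic energy to enthalpy at B3LYP-D3(BJ)/def2-SVP in the gas phase moves the barrier, counted from the separated molecules, by 0.9 kcal/mol, which counts as about the same.

Next, the step shows a barrier of 14.3 kcal/mol in free energy (harmonic, 1 atm) above the separated molecules at ωB97M-V/def2-TZVP//B3LYP-D3(BJ)/def2-SVP in the gas phase. Going from electronic energy to free energy (harmonic, 1 atm) at B3LYP-D3(BJ)/def2-SVP in the gas phase raises the barrier, counted from the separated molecules, by 13.0 kcal/mol. The treatment of the low vibrational modes is a further choice. With that treatment changed, the saddle point stands at a barrier of 14.8 kcal/mol in free energy (low modes after Grimme, 1 atm) above the separated molecules at ωB97M-V/def2-TZVP//B3LYP-D3(BJ)/def2-SVP in the gas phase.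

The last choice is the standard state. For the harmonic treatment the new standard state brings a barrier of 12.4 kcal/mol in free energy (harmonic, 1 M) above the separated molecules at ωB97M-V/def2-TZVP//B3LYP-D3(BJ)/def2-SVP in the gas phase. For the low modes after Grimme it brings a barrier of 12.9 kcal/mol in free energy (low modes after Grimme, 1 M) above the separated molecules at ωB97M-V/def2-TZVP//B3LYP-D3(BJ)/def2-SVP in the gas phase.

Each of these numbers belongs to one saddle point, and a barrier quoted for this step needs its kind of energy and its zero beside it.

Where does the step lead? The path shows a reaction energy of -63.4 kcal/mol in electronic energy between the minima at the two ends of the path at B3LYP-D3(BJ)/def2-SVP in the gas phase. The step has a reaction energy of -62.0 kcal/mol in electronic energy between the minima at the two ends of the path at ωB97M-V/def2-TZVP//B3LYP-D3(BJ)/def2-SVP in the gas phase.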